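The ring in which the bonds change is made of five reacting atoms, three from one molecule and two from the other. One molecule, `c1ccc([N-:4][N+:9]#[CH:8])cc1`, contributes the chain N4, N9, C8: N4 carries the phenyl group, and C8 is a carbon with one hydrogen, joined to N9 by a triple bond. The other, `COB(OC)[C:1]#[CH:6]`, contributes C1 and C6, the two ends of a carbon-carbon triple bond; C1 carries the boron atom with its two methoxy groups, and C6 carries a hydrogen.

The chain has two ends, N4 and C8, and the triple bond has two ends, C1 and C6. Each end of the chain must bond to one end of the triple bond, and there are two ways of pairing them. On the path named substituted carbon at carbon, `c1ccc([N-:4][N+:9]#[CH:8])cc1.COB(OC)[C:1]#[CH:6]>>COB(OC)[c:1]1[cH:8][n:9][n:4](-c2ccccc2)[cH:6]1`, C8-C1 forms and N4-C6 forms: the boron-bearing carbon is bonded to C8 in the product, `COB(OC)c1cnn(-c2ccccc2)c1`. On the path named substituted carbon at nitrogen, `c1ccc([N-:4][N+:9]#[CH:8])cc1.COB(OC)[C:1]#[CH:6]>>COB(OC)[c:1]1[n:4](-c2ccccc2)[n:9][cH:8][cH:6]1`, C8-C6 forms and N4-C1 forms: the boron-bearing carbon is bonded to N4 in the product, `COB(OC)c1ccnn1-c1ccccc1`. The same five atoms make up the ring in both products, and the two differ in where boron stands. In one, the boron-bearing ring atom is a direct neighbour of the phenyl-bearing nitrogen; in the other, a ring atom stands between them.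

For the bonds, one scale serves throughout: bond orders are Wiberg bond orders in the IAO basis, at B3LYP-D3(BJ)/def2-SVP. The drawings alone leave several questions open. How far have the two new bonds come at each transition state? Which pairing has the lower barrier, and by how much? And in what do the two transition states differ?

Take the pairing of C8 with C1 and of N4 with C6. In the calculation, C8-C1 stands at 17% of its change in bond order at the transition state of the substituted carbon at carbon path, and N4-C6 stands at 18% of its change in bond order. For the pair, the two forming bonds have made 17% of their change in bond order on average.

Now the other pairing, which joins C8 to C6 and N4 to C1. Here C8-C6 stands at 18% of its change in bond order at the transition state of the substituted carbon at nitrogen path, and N4-C1 stands at 9% of its change in bond order. For this pair, the two forming bonds have made 13% of their change in bond order on average.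

How high does each path reach? Energies now enter, and the setting, unless another is named: electronic energy, ωB97M-V/def2-TZVP//B3LYP-D3(BJ)/def2-SVP, the gas phase, with a barrier measured from the separated molecules. From the substituted carbon at nitrogen path to the substituted carbon at carbon path the barrier in electronic energy above the separated molecules at ωB97M-V/def2-TZVP//B3LYP-D3(BJ)/def2-SVP in the gas phase goes up by 3.7 kcal/mol, from 2.7 kcal/mol to 6.4 kcal/mol. On these barriers, the substituted carbon at nitrogen path is favoured over the substituted carbon at carbon path, of the paths computed.

Do the two products stand apart in energy as well? The reaction energy in electronic energy between the separate, relaxed molecules of the two sides at ωB97M-V/def2-TZVP//B3LYP-D3(BJ)/def2-SVP in the gas phase on the substituted carbon at nitrogen path, -106.9 kcal/mol, and that on the substituted carbon at carbon path, -107.7 kcal/mol, are about the same.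

The transition states themselves remain to be compared, one question at a time. How much of the bond change has each path made by its saddle point? The mean share of their change in bond order that the two forming bonds have made at the transition state of the substituted carbon at nitrogen path, 13%, and that at the transition state of the substituted carbon at carbon path, 17%, are about the same. Where on each path does the transition state stand? The transition state is early in both paths. How evenly are the two new bonds made on each path? The synchronicity at the transition state of the substituted carbon at carbon path, 0.95, is larger than that at the transition state of the substituted carbon at nitrogen path, 0.65. Bond by bond, at the transition state of the substituted carbon at carbon path, N4-C6 and C8-C1 are about equally far along.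

The two barriers can also be read at the level on which the structures were optimised. The barrier in electronic energy above the separated molecules at B3LYP-D3(BJ)/def2-SVP in the gas phase on the substituted carbon at nitrogen path, -2.1 kcal/mol, is lower than that on the substituted carbon at carbon path, 3.2 kcal/mol.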